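The step as drawn is `Clc1ccc(/[CH:9]=[S+:6]/[O-:8])cc1.C[C:3]#[C:5]CO>>C[C:3]1=[C:5](CO)[C@@H:9](c2ccc(Cl)cc2)[S:6][O:8]1`. In the sulfine, C9 carries a hydrogen atom and a para-chlorophenyl ring, and S6 stands between C9 and O8, with a formal positive charge on S6 and a formal negative charge on O8. In the alkyne, C3 carries a methyl group and C5 carries a hydroxymethyl group. Two bonds form, C9-C5 and O8-C3, and a five-membered ring closes in the product. C9-S6 drops to a single bond, and the triple bond C5-C3 appears as a double bond in the product.

As drawn, from left to right, this step is a 1,3-dipolar cycloaddition of a sulfine (a thiocarbonyl oxide) to an alkyne.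

How high is the barrier to this step? And when one saddle point is quoted as a barrier, what does the number depend on among the kind of energy, the level of theory and the medium?

Throughout, barriers are counted from the separated molecules; unless something else is named they are given in electronic energy, in the gas phase, at ωB97M-V/def2-TZVP//B3LYP-D3(BJ)/def2-SVP. For the saddle point of this step the calculation finds a 17.7 kcal/mol barrier in electronic energy above the separated molecules at ωB97M-V/def2-TZVP//B3LYP-D3(BJ)/def2-SVP in the gas phase. Zero-point energy is the next term to enter, and the step then has an 18.9 kcal/mol barrier in electronic energy with zero-point energy above the separated molecules at ωB97M-V/def2-TZVP//B3LYP-D3(BJ)/def2-SVP in the gas phase.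

The enthalpy of activation is the enthalpy difference between the saddle point and the separated molecules, which is the electronic energy difference corrected for zero-point and thermal energy. Here the step has an 18.3 kcal/mol barrier in enthalpy above the separated molecules at ωB97M-V/def2-TZVP//B3LYP-D3(BJ)/def2-SVP in the gas phase.

The free energy comes next, and the same saddle point stands at a 33.4 kcal/mol barrier in free energy (harmonic, 1 atm) above the separated molecules at ωB97M-V/def2-TZVP//B3LYP-D3(BJ)/def2-SVP in the gas phase. The treatment of the low modes is a further choice, and it gives a 33.4 kcal/mol barrier in free energy (low modes after Grimme, 1 atm) above the separated molecules at ωB97M-V/def2-TZVP//B3LYP-D3(BJ)/def2-SVP in the gas phase. The standard state is another choice, which brings a 31.5 kcal/mol barrier in free energy (harmonic, 1 M) above the separated molecules at ωB97M-V/def2-TZVP//B3LYP-D3(BJ)/def2-SVP in the gas phase. With both choices made, the step has a 31.5 kcal/mol barrier in free energy (low modes after Grimme, 1 M) above the separated molecules at ωB97M-V/def2-TZVP//B3LYP-D3(BJ)/def2-SVP in the gas phase.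

What happens when the electronic level is exchanged? Keeping the structures of the saddle point and of the minima on both sides as B3LYP-D3(BJ)/def2-SVP gave them, the barrier in electronic energy above the separated molecules in the gas phase is 8.3 kcal/mol at B3LYP-D3(BJ)/def2-SVP, 12.8 kcal/mol at M06-2X/6-311+G(d,p), 7.9 kcal/mol at PBE0-D3(BJ)/def2-SVP, 12.8 kcal/mol at ωB97X-D/def2-SVP and 17.7 kcal/mol at ωB97M-V/def2-TZVP.

In the first of three comparisons with the geometry's own level, set against B3LYP-D3(BJ)/def2-SVP, M06-2X/6-311+G(d,p)//B3LYP-D3(BJ)/def2-SVP raises the barrier, counted from the separated molecules, by 4.5 kcal/mol, both in electronic energy in the gas phase. In the second, set against B3LYP-D3(BJ)/def2-SVP, PBE0-D3(BJ)/def2-SVP//B3LYP-D3(BJ)/def2-SVP moves the barrier, counted from the separated molecules, by 0.4 kcal/mol, which counts as about the same, both in electronic energy in the gas phase. In the third, set against B3LYP-D3(BJ)/def2-SVP, ωB97X-D/def2-SVP//B3LYP-D3(BJ)/def2-SVP raises the barrier, counted from the separated molecules, by 4.5 kcal/mol, both in electronic energy in the gas phase.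

The medium is the last variation, with two solvents in two continuum treatments each. For the first solvent, going from the gas phase to a conductor-like polarizable continuum model of acetonitrile at B3LYP-D3(BJ)/def2-SVP, in electronic energy, raises the barrier, counted from the separated molecules, by 2.9 kcal/mol, while going from the gas phase to the SMD (solvation model based on density) continuum model of acetonitrile at B3LYP-D3(BJ)/def2-SVP, in electronic energy, raises the barrier, counted from the separated molecules, by 3.0 kcal/mol. For the second solvent, going from the gas phase to a conductor-like polarizable continuum model of toluene at B3LYP-D3(BJ)/def2-SVP, in electronic energy, raises the barrier, counted from the separated molecules, by 1.6 kcal/mol, while going from the gas phase to the SMD (solvation model based on density) continuum model of toluene at B3LYP-D3(BJ)/def2-SVP, in electronic energy, raises the barrier, counted from the separated molecules, by 2.2 kcal/mol.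

The step ends with a reaction energy in electronic energy between the minima at the two ends of the path at ωB97M-V/def2-TZVP//B3LYP-D3(BJ)/def2-SVP in the gas phase that comes to -46.5 kcal/mol. It also shows a reaction energy in electronic energy between the minima at the two ends of the path at B3LYP-D3(BJ)/def2-SVP in the gas phase that comes to -54.0 kcal/mol.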